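As drawn in `CCOc1ccc(/[N:5]=[CH:7]/[C:6](C)=[N+:3]=[N-:8])cc1>>CCOc1ccc(-[n:5]2[cH:7][c:6](C)[n:3][n:8]2)cc1`, a para-ethoxyphenyl group sits on N5 and a methyl group sits on C6, while C7 carries one hydrogen.

As drawn, from left to right, this step is a ring closure of an alpha-diazoimine to a 1,2,3-triazole.

The reactant is an open chain of five atoms, N5, C7, C6, N3 and N8, running from the aryl group to a terminal nitrogen. N5 is the imine nitrogen, doubly bonded to C7 and singly bonded to a carbon of the aryl ring. C7 is the imine carbon, and a single bond links it to C6. C6 is the carbon of the diazo group: it bears the methyl group and has a double bond to N3. N3, the central diazo nitrogen, has a formal positive charge. N8, the terminal nitrogen, has a formal negative charge, and N3 is its sole neighbour. The ethoxy group stands para to N5 on the benzene ring.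

Reactant and product are isomers: every atom of the chain is kept, and nothing leaves. The two ends of the chain are joined. N5-N8 forms, and this new bond closes a five-membered ring of N5, C7, C6, N3 and N8. N5-C7 and C6-N3 drop to single bonds, and C7-C6 rises to a double bond. The drawn product carries neither of the two formal charges of the diazo group. In the triazole, N5 bears the aryl group and is bonded to both C7 and N8. C7 keeps its hydrogen and C6 its methyl group, while N3 and N8, joined to each other, are bare ring nitrogens.

Barriers from the minimum at the reactant end of the path, in electronic energy, in the gas phase, on geometries optimised at B3LYP-D3(BJ)/def2-SVP.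

This step's barrier is 6.6 kcal/mol at B3LYP-D3(BJ)/def2-SVP and 8.8 kcal/mol at ωB97M-V/def2-TZVP: it moves by +2.2 kcal/mol.

Over 31 steps of the class, computed alike, that change has a median of +2.3 kcal/mol; its middle eight tenths run from +2.1 kcal/mol to +2.3 kcal/mol: this step lies inside that span.

Add the class's median to a barrier at B3LYP-D3(BJ)/def2-SVP: in eight of ten or more of these steps the sum lay within 0.2 kcal/mol of the barrier at ωB97M-V/def2-TZVP; on a next step of the class allow for as much.

This step's own sum, 8.9 kcal/mol, misses its barrier at ωB97M-V/def2-TZVP by 0.1 kcal/mol: within the allowance; without the median added the miss is 2.2 kcal/mol; this step is one of the 31 steps counted.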